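`CO[C:4]1=[C:1](C(F)(F)F)[C@H:9]2CC[C@@H:5]1[C:6]2=[O:2]`

The bonds that have to break are C9-C6 and C5-C6, and the drawn reaction makes no new link between atoms: `CO[C:4]1=[C:1](C(F)(F)F)[C@H:9]2CC[C@@H:5]1[C:6]2=[O:2]>>CO[C:4]1=[CH:5]CC[CH:9]=[C:1]1C(F)(F)F.[C-:6]#[O+:2]`. As drawn, from left to right, this step is a cheletropic loss of carbon monoxide from a cyclic ketone to a diene.

The reactant `CO[C:4]1=[C:1](C(F)(F)F)[C@H:9]2CC[C@@H:5]1[C:6]2=[O:2]` is built on a six-membered carbon ring spanned by a one-carbon carbonyl bridge. C6 is that bridge carbon, it carries O2, and its two ring neighbours are C9 and C5. On one side of the ring, C4 bears the methoxy group and C1 bears the trifluoromethyl group, and these two carbons are joined by the drawn double bond. On the other side, two methylene groups link C9 and C5.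

Removal of the bridge leaves two products, the diene `CO[C:4]1=[CH:5]CC[CH:9]=[C:1]1C(F)(F)F` and carbon monoxide `[C-:6]#[O+:2]`. O2 stays on C6, so those two atoms leave as one molecule. The remaining changes are changes of bond order. C9-C1 rises to a double bond, C4-C5 rises to a double bond, and C1-C4 drops to a single bond. C6-O2 starts as the double bond of the ketone and ends as the triple bond drawn for carbon monoxide. In the diene, C5 and C9 are the two ends of the unit running through C4 and C1, the methoxy and trifluoromethyl groups stay where they were, and the two methylene groups close the ring.

The structures settle which bonds change, and they leave three things open. Where along the path does the transition state lie? How high is the barrier? Do the two breaking bonds change together or one after the other?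

The path can now be followed from its reactant end. For what comes, energies are given in electronic energy at B3LYP-D3(BJ)/def2-SVP in the gas phase, unless something else is named, and a barrier is counted from the minimum at the reactant end of the path. Bond orders are Wiberg bond orders in the IAO basis and charges are IAO charges.

The atoms to watch are C6, C9 and C5, with the two distances that separate the bridge carbon from its ring neighbours. At 27% of the stretch of the path in which the bonds change the electronic energy at B3LYP-D3(BJ)/def2-SVP in the gas phase is 25.6 kcal/mol above the minimum at the reactant end of the path, with C9-C6 at 1.77 Å (bond order 0.75), C5-C6 at 1.94 Å (0.62).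

The next thing to locate is the saddle point. The transition state lies at 49% of the stretch of the path in which the bonds change, and judged by how far the bond changes have come, the transition state is central.

How high does it stand? The calculation finds a 34.1 kcal/mol barrier in electronic energy above the minimum at the reactant end of the path at B3LYP-D3(BJ)/def2-SVP in the gas phase. Right beside it stands a 37.1 kcal/mol barrier in electronic energy above the minimum at the reactant end of the path at ωB97M-V/def2-TZVP//B3LYP-D3(BJ)/def2-SVP in the gas phase.

The remaining question concerns the two breaking bonds, taken one at a time. C9-C6 reaches half of its change at 47% of the stretch of the path in which the bonds change, and C5-C6 reaches half of its change at 42% of that stretch. Along the path the bonds change in one stage.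

Now look again at the bridge carbon and its two neighbours, at the point next to the saddle point. At 50% of the stretch of the path in which the bonds change the electronic energy at B3LYP-D3(BJ)/def2-SVP in the gas phase is 34.1 kcal/mol above the minimum at the reactant end of the path, with C9-C6 at 2.04 Å (bond order 0.42), C5-C6 at 2.16 Å (0.35).

The point at 50% of that stretch is not the path's end: its energy stands 29.2 kcal/mol above the minimum at the product end of the path. The step has a reaction energy of 4.9 kcal/mol in electronic energy between the minima at the two ends of the path at B3LYP-D3(BJ)/def2-SVP in the gas phase.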